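Look at what sits on the reacting atoms in `Cl[C:8]#[N+:7][O-:9].COC[CH:5]=[CH2:2]>>COC[C@H:5]1[C:8](Cl)=[N:7][O:9][CH2:2]1`. In `[O-:9][N+:7]#[C:8]Cl`, C8 carries a chlorine and is triple-bonded to N7, and N7 in turn holds O9. N7 bears the formal positive charge, O9 the formal negative one. In `[CH2:2]=[CH:5]COC`, C5 and C2 share a double bond. C5 carries a methoxymethyl group, and C2 is a methylene end with only hydrogens on it.

What about the right-hand side? Read round the new ring: C5 is bonded to C8, C8 to N7, N7 to O9, O9 to C2, and C2 back to C5. That makes a ring of five atoms. The chlorine is still on C8, the methoxymethyl group is still on C5, and the formal charges are gone.

The step drawn here, read from left to right, is a 1,3-dipolar cycloaddition of a nitrile oxide to an alkene.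

Now count what has to happen. Two bonds form. C8-C5 is a new bond that joins the carbon with the chlorine to the carbon with the methoxymethyl group. O9-C2 is a new bond that joins the oxygen to the methylene end. C5-C2 drops to a single bond, and C8-N7 drops to a double bond.

That leaves you with three questions. Where on the path does the transition state lie? How high is it? Do the two new bonds change together or one after the other?

You need two conventions before you walk the path. Unless something else is named, an energy here is an electronic energy at B3LYP-D3(BJ)/def2-SVP in the gas phase, and a barrier is counted from the complex of the two partners. Bond orders are Wiberg bond orders in the IAO basis.

Where does the transition state lie? The transition state comes at 32% of the stretch of the path in which the bonds change. Look there at the two gaps that are to become new bonds. In the calculation, at 32% of the stretch of the path in which the bonds change the electronic energy at B3LYP-D3(BJ)/def2-SVP in the gas phase is 11.6 kcal/mol above the complex of the two partners, with C8-C5 at 2.30 Å (bond order 0.25), O9-C2 at 2.34 Å (0.21).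

How high is that saddle point? The climb comes out as a barrier of 11.6 kcal/mol in electronic energy above the complex of the two partners at B3LYP-D3(BJ)/def2-SVP in the gas phase. Beside it stands a barrier of 14.7 kcal/mol in electronic energy above the complex of the two partners at ωB97M-V/def2-TZVP//B3LYP-D3(BJ)/def2-SVP in the gas phase. Judged by how far the bond changes have come, the transition state is early.

And do the two new bonds change together or one after the other? The path runs in one stage. For each new bond the calculation also marks a midpoint: C8-C5 is half changed at 50% of the stretch of the path in which the bonds change, and O9-C2 is half changed at 55% of that stretch.

Now move on past the saddle point and look at the same two gaps once more. Next, at 73% of the stretch of the path in which the bonds change the electronic energy at B3LYP-D3(BJ)/def2-SVP in the gas phase is 9.4 kcal/mol below the complex of the two partners, with C8-C5 at 1.81 Å (bond order 0.79), O9-C2 at 1.92 Å (0.67). At 73% of that stretch the path is not yet at its end: the energy there lies 36.3 kcal/mol above the minimum at the product end of the path. The step has a reaction energy in electronic energy between the minima at the two ends of the path at B3LYP-D3(BJ)/def2-SVP in the gas phase that comes to -45.7 kcal/mol. This step's reaction energy is better taken from ωB97M-V/def2-TZVP, which on the same geometries gives -54.3 kcal/mol.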